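`C/[N:5]=[CH:7]/N.N[NH:9][CH:8]=O`

Which bonds have to be made and broken between C7, C8, N5 and N9 is read from the reaction as drawn: `C/[N:5]=[CH:7]/N.N[NH:9][CH:8]=O>>C[N:5]([C@H:7](N)[CH:8]=O)[NH:9]N`. The steps of one class all share one pattern of changing bonds between the same elements; in this step a carbon-carbon bond forms, a nitrogen-nitrogen bond forms, a carbon-nitrogen bond breaks and a carbon-nitrogen double bond becomes a single bond; the members are steps that start from two molecules, taken from a public data set and computed anew. The sorting looks at the changing bonds and at which of them share an atom, at nothing beyond in the molecules; the members hold up to 10 non-hydrogen atoms.

The first molecule is an amidine: N5 carries a methyl group and a double bond to C7, and C7 carries one hydrogen and an amino group. The second is the formyl derivative of hydrazine: C8 carries one hydrogen and a doubly bonded oxygen, and its single bond runs to N9, which carries one hydrogen and a terminal amino group. Each molecule brings in one pair of neighbouring reacting atoms, C7 and N5 in the amidine, C8 and N9 in the other. In the step, C7-C8 forms, N5-N9 forms, N9-C8 breaks, and C7-N5 drops to a single bond. At the saddle point the reacting atoms C7, C8, N9 and N5 form a ring of four atoms. In the product C7 is a stereocentre bearing hydrogen, the amino group, N5 and the formyl group, whose carbon C8 is now bound to C7. N5 bears the methyl group, C7 and N9, and the new N5-N9 bond completes a chain of three nitrogen atoms that ends in the terminal amino group.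

One level throughout, B3LYP-D3(BJ)/def2-SVP, gas phase, geometries and harmonic frequencies included; in this class two molecules meet at the saddle point; each barrier is taken from the separated molecules. No vibration is ever at rest; what all of them keep at absolute zero is the zero-point energy, and its change enters the barrier. This step has an electronic barrier of 79.8 kcal/mol; with zero-point energy it stands at 80.4 kcal/mol: a correction of +0.6 kcal/mol. 44 steps of the class are counted: their median correction is +0.7 kcal/mol, and four of five run from 0.0 kcal/mol to +1.3 kcal/mol; this step's correction lies inside that range. An estimate for a further step of the class: its electronic barrier and 0.7 kcal/mol on top, give or take 0.7 kcal/mol; at least four counted steps in five bear that out. Checked on this step itself: 80.5 kcal/mol from the rule, 80.4 kcal/mol from the calculation, a distance of 0.1 kcal/mol, inside the margin.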